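Two new bonds have to be made in `CC(C)/[CH:3]=[S+:7]/[O-:9].C[C:1](c1ccoc1)=[CH2:6]>>CC(C)[C@@H:3]1[S:7][O:9][CH2:6][C@@:1]1(C)c1ccoc1`: C3-C1 forms and O9-C6 forms. Two further bonds are drawn double on the left of the arrow and single on the right: C3-S7 drops to a single bond and C1-C6 drops to a single bond. Nothing has to be broken outright. The partner `CC(C)/[CH:3]=[S+:7]/[O-:9]` carries an isopropyl group on C3. Its C3 is doubly bonded to S7, which bears a formal positive charge, and S7 is singly bonded to O9, which bears a formal negative charge. This gives a chain of three atoms with a carbon at one end and an oxygen at the other. The partner `[CH2:6]=[C:1](C)c1ccoc1` supplies a unit of two atoms: the methylene end C6, doubly bonded to C1. Its C1 also carries a methyl group and a furan ring, joined through a ring carbon that is not adjacent to the ring oxygen. None of the furan atoms is labelled, and none of its bonds changes. The two ends of the chain are bridged by the two atoms of this unit, with C3 joining the substituted carbon C1 and O9 joining the methylene carbon C6. The product `CC(C)[C@@H:3]1[S:7][O:9][CH2:6][C@@:1]1(C)c1ccoc1` is a saturated ring of five atoms, in the order C3, S7, O9, C6, C1, with sulfur and oxygen as neighbours and without formal charges. In it C3 holds a hydrogen and the isopropyl group, and C1 holds the methyl group and the furan ring, and both are drawn as stereocentres. Both new bonds belong to the same step, which passes through one saddle point. There the reacting atoms form a ring of five atoms, and the transition state is endo. Endo and exo go by the alkene's methyl group here, and not by its aryl group.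

No structure was relaxed in a solvent: each number there rests on single points at the gas-phase geometries and is set against the gas phase; energies are electronic, at B3LYP-D3(BJ)/def2-SVP, the barrier counted from the complex of the two partners; 0.5 kcal/mol or less counts as about the same. The calculation gives this step a barrier of 19.5 kcal/mol in the gas phase. The conductor-like model raises the barrier by 1.4 kcal/mol in acetonitrile and raises it by 0.7 kcal/mol in toluene. SMD raises the barrier by 0.6 kcal/mol in acetonitrile and raises it by 0.2 kcal/mol in toluene: the second counts as about the same as in the gas phase. For acetonitrile SMD leaves the barrier 0.8 kcal/mol below the conductor-like model's, the larger of the two gaps between the models. By charge is meant the IAO charge. The labelled atoms are C1 and C6 of the methylene unit and C3, S7 and O9 of the chain: at them C3-C1 forms, O9-C6 forms, C3-S7 drops to a single bond and C1-C6 drops to a single bond, while S7-O9 is drawn single on both sides. Signs aside, the labelled atoms bear 0.65 e less charge at the transition state than at the reactant end of the path. In every 100 steps computed alike whose labelled atoms bear over 0.10 e less charge, signs aside, at the transition state, acetonitrile in the conductor-like model lowers the barrier in 31, raises it in 34 and leaves it about the same in 35: this step belongs to the 34 with the higher barrier; in SMD acetonitrile raises this step's barrier. A basis as small as def2-SVP describes oxidised sulfur poorly. B3LYP-D3(BJ)/def2-SVP puts this step's gas-phase barrier too low: on the same geometries ωB97M-V/def2-TZVP gives 27.7 kcal/mol.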